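`N#CC/[CH:4]=[CH:3]/[CH2:2][O:6][CH:8]=[CH2:9]`

Both reactants are built on the same chain: a vinyl group, C9 and C8, stands on the ether oxygen O6, and O6 is joined through the methylene C2 to the double bond C3-C4. The one difference lies on C4, an atom that gains a bond. The cyanomethyl member `[CH2:9]=[CH:8][O:6][CH2:2]/[CH:3]=[CH:4]/CC#N` carries a methylene there that bears the cyano group, and the nitro member `[CH2:9]=[CH:8][O:6][CH2:2]/[CH:3]=[CH:4]/[N+](=O)[O-]` carries the nitro group on C4 itself. In both, C9-C4 forms and O6-C2 breaks. C8-O6 and C2-C3 each rise to a double bond, while C9-C8 and C3-C4 each drop to a single bond. The reacting atoms form a ring of six atoms, and the transition state of each member is a boat.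

The forecaster reasoned that the ether oxygen would feed electron density into C9 and that C4 would be the electron-poor end. It mistakenly took negative charge to build on C4, when donation from C9 would push it on towards C3 and O6, and so reasoned that a nitro group on C4 would stabilise that charge by spreading it over both of its oxygens. The forecaster judged that the loss of conjugation between the nitro group and the alkene would only blunt this supposed acceleration. The forecaster thought that the cyanomethyl group would pull only weakly through its methylene and would leave its member close to the unsubstituted parent. The forecaster expected the nitro member to have the lower barrier and guessed a size for the gap.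

Energies are given in electronic energy at ωB97M-V/def2-TZVP//B3LYP-D3(BJ)/def2-SVP in the gas phase, unless something else is named, and a barrier is counted from the reactant at its lowest located minimum. The blind forecast that the nitro member would have the lower barrier does not hold: the barrier in electronic energy above the reactant at its lowest located minimum at ωB97M-V/def2-TZVP//B3LYP-D3(BJ)/def2-SVP in the gas phase for the nitro member, 40.3 kcal/mol, is higher than that for the cyanomethyl member, 38.0 kcal/mol. As for the size of the gap, the blind forecast of 4.0 kcal/mol for the gap by which the nitro member would lie below the other, both barriers taken in electronic energy above the reactant at its lowest located minimum at ωB97M-V/def2-TZVP//B3LYP-D3(BJ)/def2-SVP in the gas phase, came out 6.3 kcal/mol too large. Set side by side, the barrier in electronic energy above the reactant at its lowest located minimum at ωB97M-V/def2-TZVP//B3LYP-D3(BJ)/def2-SVP in the gas phase of the nitro member lies 2.3 kcal/mol above that of the cyanomethyl member.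

The change sits on C4, and the bond to ask about next is C9-C4, with O6-C2 beside it. The bond orders are of Wiberg's kind, in the IAO basis, at B3LYP-D3(BJ)/def2-SVP. The two members are about the same in the C9-C4 distance, the O6-C2 distance, the share of its change in bond order that C9-C4 has made and the share of its change in bond order that O6-C2 has made, all at the transition state. Within each member, O6-C2 is further along than C9-C4 at the transition state of the cyanomethyl member, and at the transition state of the nitro member, C9-C4 is less advanced than O6-C2. Along the path, the transition state is central in both members.

The step ends at `[CH2:2]=[CH:3][C@H:4](CC#N)[CH2:9][CH:8]=[O:6]` and `[CH2:2]=[CH:3][C@@H:4]([CH2:9][CH:8]=[O:6])[N+](=O)[O-]`, each with an aldehyde group on the chain from C9 and a vinyl group on C4. For the energy of the whole step, the reaction energy in electronic energy between the separate, relaxed molecules of the two sides at ωB97M-V/def2-TZVP//B3LYP-D3(BJ)/def2-SVP in the gas phase for the cyanomethyl member, -18.1 kcal/mol, and that for the nitro member, -17.1 kcal/mol, are about the same. One further pair of barriers comes from the method of the geometries: the barrier in electronic energy above the reactant at its lowest located minimum at B3LYP-D3(BJ)/def2-SVP in the gas phase for the cyanomethyl member, 32.0 kcal/mol, is lower than that for the nitro member, 34.0 kcal/mol.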